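When the nitro diene `C=C/C=C/[N+](=O)[O-]` meets the aldehyde `O=CC1CC1`, which end of the diene ends up bonded to the aldehyde oxygen?

With labels on, the two molecules are `O=[N+]([O-])/[CH:3]=[CH:7]/[CH:6]=[CH2:8]` and `C1CC1[CH:4]=[O:2]`. C3 carries the nitro group and C8 is the bare methylene end, with C7 and C6 between them. C4 is the aldehyde carbon, holding the cyclopropyl ring, and O2 is its oxygen. Two bonds form in every case, and a ring of six atoms closes with O2 in it.

The fork is plain from the drawings. One way, C8-C4 forms and C3-O2 forms: `O=[N+]([O-])/[CH:3]=[CH:7]/[CH:6]=[CH2:8].C1CC1[CH:4]=[O:2]>>O=[N+]([O-])[C@H:3]1[CH:7]=[CH:6][CH2:8][C@@H:4](C2CC2)[O:2]1`. These are the meta paths, and in their products C3 carries both the nitro group and O2. The other way, C3-C4 forms and C8-O2 forms: `O=[N+]([O-])/[CH:3]=[CH:7]/[CH:6]=[CH2:8].C1CC1[CH:4]=[O:2]>>O=[N+]([O-])[C@@H:3]1[CH:7]=[CH:6][CH2:8][O:2][C@@H:4]1C1CC1`. These are the ortho paths, and in their products the nitro group and the cyclopropyl ring stand on neighbouring ring carbons, C3 and C4. The rest of the bookkeeping is common to both ways. C6-C7 rises to a double bond. C3-C7 drops to a single bond, C6-C8 drops to a single bond and C4-O2 drops to a single bond.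

Each way also comes under two names, endo and exo, and each name has its own product. The meta pair gives `O=[N+]([O-])[C@H]1C=CC[C@@H](C2CC2)O1` by the endo path and `O=[N+]([O-])[C@@H]1C=CC[C@@H](C2CC2)O1` by the exo path. The ortho pair gives `O=[N+]([O-])[C@@H]1C=CCO[C@@H]1C1CC1` by the endo path and `O=[N+]([O-])[C@@H]1C=CCO[C@H]1C1CC1` by the exo path. That makes four paths from one pair of starting molecules, and three things to ask before planning anything around this ring. Does the choice of ends matter to the barrier? Does endo against exo matter? And what comes along with the barrier?

Begin with the structures at the top of each path, where the reacting atoms form a ring of six. What do the two new bonds measure there? The optimised structure of the endo meta path has C8-C4 at 2.01 Å and C3-O2 at 1.97 Å at the transition state of the endo meta path. Its exo partner shows C8-C4 at 2.05 Å and C3-O2 at 1.95 Å at the transition state of the exo meta path. On the ortho side the pairs of atoms swap, and the endo path has C3-C4 at 2.16 Å and C8-O2 at 1.89 Å at the transition state of the endo ortho path. The exo ortho path comes to C3-C4 at 2.18 Å and C8-O2 at 1.89 Å at the transition state of the exo ortho path.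

Now the heights. In what comes next, unless something else is named, an energy here is an electronic energy at ωB97M-V/def2-TZVP on geometries from B3LYP-D3(BJ)/def2-SVP in the gas phase, and a barrier is counted from the separated molecules. In rising order of the barrier in electronic energy above the separated molecules at ωB97M-V/def2-TZVP//B3LYP-D3(BJ)/def2-SVP in the gas phase: the exo ortho path, 25.2 kcal/mol, and the endo ortho path, 25.5 kcal/mol, about the same; the endo meta path, 30.7 kcal/mol; the exo meta path, 32.0 kcal/mol. Within the ortho pair, the barrier in electronic energy above the separated molecules at ωB97M-V/def2-TZVP//B3LYP-D3(BJ)/def2-SVP in the gas phase of the exo ortho path and that of the endo ortho path lie 0.3 kcal/mol apart, which counts as about the same. For that pair, the exo ortho path and the endo ortho path lie too close to name a winner. Across the fork, the barrier in electronic energy above the separated molecules at ωB97M-V/def2-TZVP//B3LYP-D3(BJ)/def2-SVP in the gas phase of the exo ortho path lies 6.8 kcal/mol below that of the exo meta path. On the endo meta side, the barrier in electronic energy above the separated molecules at ωB97M-V/def2-TZVP//B3LYP-D3(BJ)/def2-SVP in the gas phase of the exo ortho path lies 5.5 kcal/mol below that of the endo meta path.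

A second set of figures stands beside these. The meta pair has a 26.6 kcal/mol barrier in electronic energy above the separated molecules at B3LYP-D3(BJ)/def2-SVP in the gas phase on the endo meta path and a 27.8 kcal/mol barrier in electronic energy above the separated molecules at B3LYP-D3(BJ)/def2-SVP in the gas phase on the exo meta path. The ortho pair has a 20.0 kcal/mol barrier in electronic energy above the separated molecules at B3LYP-D3(BJ)/def2-SVP in the gas phase on the endo ortho path and a 19.4 kcal/mol barrier in electronic energy above the separated molecules at B3LYP-D3(BJ)/def2-SVP in the gas phase on the exo ortho path.

What tells the four transition states apart? The charges are IAO charges and the bond orders are of Wiberg's kind, in the IAO basis, at B3LYP-D3(BJ)/def2-SVP. As for position along the path, the transition state is central in all four paths. Next, where does the charge sit on the two ends of the diene? The endo meta path has C8 with a charge of -0.28 e at the transition state of the endo meta path and C3 with a charge of 0.04 e. The exo meta path shows C8 with a charge of -0.28 e at the transition state of the exo meta path and C3 with a charge of 0.05 e. The endo ortho path has C3 with a charge of -0.14 e at the transition state of the endo ortho path and C8 with a charge of -0.09 e. The exo ortho path shows C3 with a charge of -0.14 e at the transition state of the exo ortho path and C8 with a charge of -0.09 e. And the aldehyde atoms? The endo meta path has C4 with a charge of 0.17 e at the transition state of the endo meta path and O2 with a charge of -0.43 e. The endo ortho path has C4 with a charge of 0.19 e at the transition state of the endo ortho path and O2 with a charge of -0.41 e.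

Now the reaction energies. In rising order of the reaction energy in electronic energy between the separate, relaxed molecules of the two sides at ωB97M-V/def2-TZVP//B3LYP-D3(BJ)/def2-SVP in the gas phase: the exo meta path, -29.2 kcal/mol; the endo meta path, -25.9 kcal/mol; the exo ortho path, -24.3 kcal/mol, and the endo ortho path, -24.2 kcal/mol, about the same. Does the reaction energy go along with the barrier here?

Among the four paths, in every pair that differs in both, the lower barrier in electronic energy above the separated molecules at ωB97M-V/def2-TZVP//B3LYP-D3(BJ)/def2-SVP in the gas phase goes with the higher reaction energy between the separate, relaxed molecules of the two sides.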